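`C[C:7](/[CH:1]=[C:8](/c1ccco1)[CH:3]=[CH2:6])=[C:9]=O`

C9-C6 is the one bond you have to make in `C[C:7](/[CH:1]=[C:8](/c1ccco1)[CH:3]=[CH2:6])=[C:9]=O>>C[C:7]1=[CH:1][C:8](c2ccco2)=[CH:3][CH2:6][C:9]1=O`. The step drawn here, read from left to right, is a six-electron ring closure of a dienylketene to a cyclohexa-2,4-dienone. What do you have to break? Nothing outright, as drawn: bonds along the chain switch between single and double. So what does the reactant look like? Start at the ketene end, where C9 carries the oxygen through a double bond and is doubly bonded to C7 as well. C7 bears a methyl group and is joined by a single bond to C1, a carbon with one hydrogen. C1 is doubly bonded to C8, and C8 bears a furan ring, attached at the ring carbon next to the furan oxygen. A single bond joins C8 to C3, and C3 is doubly bonded to C6, the methylene end of the chain. Now take the changes in turn, from the ketene end: C9-C7 drops to a single bond, C7-C1 rises to a double bond, C1-C8 drops to a single bond, C8-C3 rises to a double bond, and C3-C6 drops to a single bond. What is new in the product? You have a six-membered ring, closed by C9-C6, in which C9 is a ketone carbon and C6 is a ring methylene carbon bonded to C3 and C9. In this class one molecule passes through the saddle point; level, geometries and harmonic frequencies: B3LYP-D3(BJ)/def2-SVP; an ideal gas, 298.15 K, 1 atm; barriers count from the minimum at the reactant end of the path. To reach a free energy of activation the electronic barrier is corrected for zero-point energy, for thermal enthalpy and, through minus the temperature times its change, for entropy. In free energy the barrier of this step reads 7.2 kcal/mol, in electronic energy 6.5 kcal/mol: they differ by the correction, +0.7 kcal/mol. A lone molecule gives up neither its translation nor much of its rotation on the way up, so the entropy term stays small: +1.7 kcal/mol. Counted over 66 of the class's steps, the correction has a median of +1.0 kcal/mol; the middle four fifths reach from +0.6 kcal/mol to +1.3 kcal/mol; the step told here lies inside that range. With only the electronic barrier of a further step in hand: add 1.0 kcal/mol, keep 0.4 kcal/mol as margin; at least four of five counted steps lay inside. Tried on this step: 6.5 kcal/mol and 1.0 kcal/mol add up to 7.5 kcal/mol; the calculation gives 7.2 kcal/mol: 0.3 kcal/mol off, inside the margin.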